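Start with the two molecules as drawn. In `C/[CH:5]=[CH:6]\O` the double bond C6-C5 carries a hydroxyl group on C6 and a methyl group on C5. In `[H]/N=[C:4](\C)[NH2:3]` the carbon C4 bears a methyl group, an imine nitrogen with its hydrogen, and the amino nitrogen N3. The product `[H]/N=[C:4](\C)[C@H:6](O)[C@H:5](C)[NH2:3]` has the amino group on C5 and the imine carbon on C6. So the amidine is split at its single carbon-nitrogen bond and its two parts are laid across the alkene. Read bond by bond: C4-C6 forms, N3-C5 forms, C4-N3 breaks, and C6-C5 drops to a single bond. At the saddle point the reacting atoms C4, N3, C5 and C6 form a ring of four atoms.

The saddle point and the minima on both sides were optimised at B3LYP-D3(BJ)/def2-SVP; every other level is a single point on those structures. How high is the barrier for this step, and what number does each of the other levels attach to it? One convention comes before any energy: unless something else is named, an energy here is an electronic energy at B3LYP-D3(BJ)/def2-SVP in the gas phase, and a barrier is counted from the separated molecules.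

For the climb to this four-membered ring, with the saddle point and the minima on both sides kept as optimised at B3LYP-D3(BJ)/def2-SVP, the barrier in electronic energy above the separated molecules in the gas phase comes to 47.7 kcal/mol at B3LYP-D3(BJ)/def2-SVP, 54.9 kcal/mol at B3LYP/def2-SVP and 55.2 kcal/mol at M06-2X/def2-TZVP.

Next come the shifts against the level of the geometries. Two of the three levels differ by the dispersion term alone, and at B3LYP-D3(BJ)/def2-SVP, in electronic energy, the D3(BJ) dispersion term lowers the barrier, counted from the separated molecules, by 7.2 kcal/mol. The remaining level changes both method and basis set, and going from B3LYP-D3(BJ)/def2-SVP to M06-2X/def2-TZVP//B3LYP-D3(BJ)/def2-SVP, in electronic energy in the gas phase, raises the barrier, counted from the separated molecules, by 7.5 kcal/mol.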